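The forecaster thought at once of a group transfer through a cyclic arrangement. I fix the cast before going on. Partner A is `C[C:7](N)([NH2:1])[CH:4]=O`, which bears N1, C4, C7 and H1, and partner B is `[CH2:3]=[NH:6]`, which bears C3 and N6.

I read the changes off the drawings. C3-C4 forms and N6-H1 forms. C4-C7 breaks and H1-N1 breaks. C7-N1 rises to a double bond, and C3-N6 drops to a single bond. The reacting atoms close a ring of six atoms: C3, C4, C7, N1, H1 and N6. C7 carries two nitrogens and a methyl group. C4 is the formyl carbon. I commit to that reading and move on.

The forecaster pictured C3 taking C4 while N6 takes H1. The forecaster reasoned that both nitrogens on C7 would stabilize that carbon as its bond to C4 stretches. It argued that the formyl group should spread negative charge from C4 onto the oxygen, but this was a mistaken appeal to conjugation, since a lone pair on the formyl carbon itself is orthogonal to the C=O π bond. The forecaster concluded that both effects should lower the barrier. It judged that moving a carbon fragment through a cyclic transition state would still cost energy. It concluded with a figure for the barrier by setting that help against that cost. The forecaster expected C3-C4 to stay long at the transition state, since carbon-carbon bond formation in such transfers should be only partly advanced. It expected C4-C7 to be moderately stretched. The forecaster thought the reaction would be only modestly exothermic, and it reasoned that the transition state should sit midway between the two ends.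

Now I turn to the calculation. The transition state has a single imaginary frequency of 659i cm-1, and the path has a single stage.

I take the new carbon-carbon bond next. I note C3-C4 measuring 1.52 Å at the product end of the path. Beside it I set C3-C4 measuring 1.99 Å at the transition state. The forecast of 2.20 Å for C3-C4 came out 0.21 Å too long.

On to the carbon-carbon bond that breaks. I have C4-C7 measuring 1.53 Å at the reactant end of the path, then C4-C7 measuring 2.11 Å at the transition state. The forecast of 2.05 Å for C4-C7 came out 0.06 Å too short, which counts as a hit.

The hydrogen sits on N1 in partner A and has to reach N6. I find H1-N1 measuring 1.03 Å at the reactant end of the path, then H1-N1 measuring 1.09 Å at the transition state. On the receiving side I find N6-H1 measuring 1.59 Å, then N6-H1 measuring 1.03 Å at the product end of the path. The imaginary mode carries its own weights. Of the stretching of the four forming and breaking bonds in the imaginary mode, N6-H1 makes up 37%.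

How far has each bond come? Charges are IAO charges and bond orders are Wiberg bond orders in the IAO basis, at B3LYP-D3(BJ)/def2-SVP. C3-C4 has made 46% of its change in bond order at the transition state, and C4-C7 has made 63% of its change in bond order. N6-H1 has made 18% of its change in bond order, and H1-N1 has made 20% of its change in bond order. The two bonds that change their order show C7-N1 with a bond order of 1.29 and C3-N6 with a bond order of 1.52. The four forming and breaking bonds have made 37% of their change in bond order on average. The blind forecast that the transition state would be central does not hold: the transition state is early. Along the path H1-N1 and N6-H1 change together, and along the path H1-N1 lags behind C4-C7.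

The frontier orbitals come next. I find the HOMO of partner A at -6.2 eV at B3LYP-D3(BJ)/def2-SVP and the LUMO of partner B at -0.4 eV at B3LYP-D3(BJ)/def2-SVP. The gap from the HOMO of partner B to the LUMO of partner A at B3LYP-D3(BJ)/def2-SVP, 6.5 eV, is larger than the gap from the HOMO of partner A to the LUMO of partner B at B3LYP-D3(BJ)/def2-SVP, 5.8 eV.

Now the energy. Barriers are counted from the separated molecules; unless something else is named they are given in electronic energy, in the gas phase, at M06-2X/def2-TZVP//B3LYP-D3(BJ)/def2-SVP. I write down a reaction energy of -14.8 kcal/mol in electronic energy between the separate, relaxed molecules of the two sides at M06-2X/def2-TZVP//B3LYP-D3(BJ)/def2-SVP in the gas phase.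

What does it cost to bend the two molecules into place? The electronic distortion energy of partner B at B3LYP-D3(BJ)/def2-SVP in the gas phase, 8.2 kcal/mol, is smaller than that of partner A, 46.3 kcal/mol. Against that stands an electronic interaction energy of -20.8 kcal/mol between the two distorted partners at the transition state at B3LYP-D3(BJ)/def2-SVP in the gas phase.

I come to the climb itself. One figure is a 33.8 kcal/mol barrier in electronic energy above the separated molecules at B3LYP-D3(BJ)/def2-SVP in the gas phase. Then comes a 45.1 kcal/mol barrier in electronic energy above the separated molecules at M06-2X/def2-TZVP//B3LYP-D3(BJ)/def2-SVP in the gas phase. The blind forecast of 33.0 kcal/mol for the barrier in electronic energy above the separated molecules at M06-2X/def2-TZVP//B3LYP-D3(BJ)/def2-SVP in the gas phase came out 12.1 kcal/mol too low.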